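What could the forecaster see, and what not? It had the drawn reaction `O1c2c(c3c(nc2C)ccc2c3[C@@H]3CC[C@@H:1](O3)[C@@:7]2(c2c(ccc(c2)OC)OC)[O:8][C:2](=[O:3])C)OC1>>C1[C@@H]2O[C:1](C1)=[C:7](c1cc(ccc1OC)OC)c1c2c2c3c(OCO3)c(C)nc2cc1.[C:2](=[O:8])([OH:3])C`, the bonds that change, and no number of the calculation.

In kind, the step is a loss of acetic acid from an acetate.

The drawing can be read without any computing. C7 carries the acetate through O8, the dimethoxyphenyl ring and a carbon of the fused ring system. Its neighbour C1 carries H1 and the bridging ring oxygen. In the reactant, C2 is joined to O8 by a single bond and to O3 by a double bond. As drawn, O3-H1 forms, C7-O8 breaks and C1-H1 breaks. The product holds a double bond between C7 and C1, and acetic acid stands beside it, with C2 now joined to O8 by a double bond and to O3 by a single bond. What must a reader ask next? What is the barrier, and how long are O3-H1 and C7-O8 in the transition structure?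

The forecaster reasoned that the bond from C7 to the acetate would ionize readily. It thought the two aromatic rings on a tertiary C7 would stabilize the charge there. It expected trouble at the bridgehead C1. It thought the new double bond would be twisted and pyramidalized. It reasoned that the bridgehead carbon-hydrogen bond would overlap poorly with the empty orbital developing at C7. It concluded that these costs would put the barrier above the figure that cation stabilization alone would suggest. The forecaster pictured a tight ion pair at the transition state. It expected the C7-O8 bond to be stretched far there since the acetate would have to swing over toward H1. It expected proton transfer to be fairly advanced too, with the proton somewhat closer to oxygen than to C1.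

What can test this?

Geometries and energies were obtained with a neural network potential named OrbMol v2. The potential mimics ωB97M-V/def2-TZVPD. A small network taught on like steps at the potential's target DFT level adjusted the electronic energies and left the geometries unchanged. The measure is gas-phase free energy (low modes after Grimme, 298 K, 1 atm), from the minimum at the start of the path.

How high, then, is the step? The reactant faces a barrier of 43.1 kcal/mol. The blind forecast of 42.0 kcal/mol for the barrier turned out 1.1 kcal/mol too low. The barrier comes from one initial conformer.

And the balance between the two sides? The step carries a 25.3 kcal/mol reaction energy from one end of the path to the other, with the products together as one complex.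

Now the bond that breaks at C7. Its length has to be compared in two pictures. The reactant has C7-O8 measuring 1.47 Å at the path's reactant end, and the transition state has C7-O8 measuring 2.35 Å at the transition state. The forecast of 2.40 Å for C7-O8 lay 0.05 Å too long.

The hydrogen needs the same check at its carbon. The reactant has C1-H1 of length 1.08 Å at the start of the path, and the transition state has C1-H1 of length 1.30 Å at the saddle point.

A second measure is worth asking for. The Wiberg bond orders were computed with GFN2-xTB. What do they say of the three bonds drawn as changing? The transition state has C7-O8 with a bond order of 0.12 at the saddle point, C1-H1 with a bond order of 0.48 and O3-H1 with a bond order of 0.36. The acetate carbon shows C2-O3 with a bond order of 1.34 and O8-C2 with a bond order of 1.57. The ring bond between the two reacting carbons shows C7-C1 with a bond order of 1.27.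

One length remains, that of the new bond to H1. The product acid has an O3-H1 distance of 0.98 Å at the path's end, and the transition state has O3-H1 of length 1.31 Å at the saddle point. The forecast of 1.25 Å for O3-H1 proved 0.06 Å too short. The thermal terms stem from the potential without the correction.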